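In `Br[C:5]#[N+:2][O-:9].C[C@H](Br)[CH:3]=[O:7]>>C[C@H](Br)[C@H:3]1[O:9][N:2]=[C:5](Br)[O:7]1`, bromine sits directly on C5 of the nitrile oxide `[O-:9][N+:2]#[C:5]Br`, whose other end is O9, joined to N2; formally N2 carries the plus charge and O9 the minus charge. The step drawn here, read from left to right, is a 1,3-dipolar cycloaddition of a nitrile oxide to a carbonyl group. The other molecule, `C[C@H](Br)[CH:3]=[O:7]`, is an aldehyde: C3 carries one hydrogen, is double-bonded to O7, and stands next to a carbon bearing a methyl group and a bromine. The product `C[C@H](Br)[C@H:3]1[O:9][N:2]=[C:5](Br)[O:7]1` is an uncharged five-membered ring of two carbons, two oxygens and one nitrogen. Two bonds form, C5-O7 and O9-C3. No atom leaves either molecule. C5-N2, a triple bond in the nitrile oxide, is a double bond in the product, and O7-C3 drops to a single bond. In the product C5 bears bromine, O7 and N2, while C3 bears O7, O9, hydrogen and the bromine-bearing side chain, and is drawn as a defined stereocentre.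

The comparison is of electronic energies in the gas phase; a reaction energy is the difference between the separate, relaxed molecules of the two sides; one set of geometries, optimised at B3LYP-D3(BJ)/def2-SVP, serves both levels. The reaction energy of this step is -31.5 kcal/mol at B3LYP/def2-SVP, -37.0 kcal/mol at B3LYP-D3(BJ)/def2-SVP; that is a shift of -5.5 kcal/mol. In this class, with 73 steps counted, the shift has a median of -5.1 kcal/mol, eight of ten from -5.7 kcal/mol to -4.2 kcal/mol; among those counted, this step lies inside that span. As to a further step of the class, its reaction energy at B3LYP/def2-SVP less 5.1 kcal/mol stands for the one at B3LYP-D3(BJ)/def2-SVP; 0.9 kcal/mol is the margin, that span's farthest reach from its median; the margin is on the shift between the two levels alone, not on how accurate either level is. Worked on this step, -31.5 kcal/mol less 5.1 kcal/mol makes -36.6 kcal/mol, against -37.0 kcal/mol at B3LYP-D3(BJ)/def2-SVP, 0.4 kcal/mol away, inside the margin. With the geometries unchanged, a better level, ωB97M-V/def2-TZVP, gives this step a reaction energy of -45.9 kcal/mol.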